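Notes to self on the ring opening of `CC(=O)[C:2]1=[C:7]([NH2:8])[CH2:6]1` to `CC(=O)[C:2]([C-:7]=[NH2+:8])=[CH2:6]`.

Start from what is drawn. The reactant is a three-membered carbon ring made of C2, C7 and C6. C2 and C7 share the double bond, and C6 is the methylene corner. C2 carries the acetyl group. C7 carries the amino group through N8. In the product the ring is gone: C6-C7 breaks, and C6 ends up as a terminal methylene joined to C2 alone. C7 keeps two neighbours, C2 and N8, and is drawn with a negative formal charge next to a positive N8.

Now what somebody would say with only the drawings in hand. The forecaster reasoned that opening a plain ring of this kind would leave a costly carbene-like carbon at C7. It reasoned that the lone pair on N8 should feed into C7 as the bond stretches, and that this help would build up steadily along the way. The forecaster thought the acetyl group on C2 would add to this by pulling density across C7, C2 and C6. From these two effects it expected a barrier below that of the unsubstituted ring. The forecaster assumed that both substituents would steady the open form, so the transition state should lie roughly midway. With a single bond to cleave, the forecaster pictured the remaining electronic shuffling as something that would go along smoothly in one stage.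

Conventions, so I do not mix things up when I come back to this: barriers are counted from the minimum at the reactant end of the path; unless something else is named they are given in electronic energy, in the gas phase, at B3LYP-D3(BJ)/def2-SVP. Also, bond orders are Wiberg bond orders in the IAO basis.

Walking the path from the reactant end, the thing to watch is the distance between the methylene corner and the amino-bearing carbon. At the top of the profile, 42% into the stretch of the path in which the bonds change, the electronic energy at B3LYP-D3(BJ)/def2-SVP in the gas phase stands at 37.1 kcal/mol above the minimum at the reactant end of the path; C6-C7 is 2.03 Å long (bond order 0.65). On location along the path: the blind forecast that the transition state would be central does not hold: judged by how far the bond changes have come, the transition state is early.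

How high is that top? The geometry level yields a barrier in electronic energy above the minimum at the reactant end of the path at B3LYP-D3(BJ)/def2-SVP in the gas phase that comes to 37.1 kcal/mol. The single-point refinement on the same geometry has a barrier in electronic energy above the minimum at the reactant end of the path at ωB97M-V/def2-TZVP//B3LYP-D3(BJ)/def2-SVP in the gas phase that comes to 39.8 kcal/mol. Set against the number written down beforehand, the blind forecast of 20.0 kcal/mol for the barrier in electronic energy above the minimum at the reactant end of the path at B3LYP-D3(BJ)/def2-SVP in the gas phase was 17.1 kcal/mol too low.

Past the top, keep looking at the same pair of atoms and at what is left of the bond between them. Further toward the product end, 74% into the stretch of the path in which the bonds change, the electronic energy at B3LYP-D3(BJ)/def2-SVP in the gas phase stands at 23.1 kcal/mol above the minimum at the reactant end of the path; C6-C7 is 2.30 Å long (bond order 0.31).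

Last question: does the bond reorganisation come in separate episodes? The blind forecast that the path would run in one stage holds: along the path the bonds change in one stage.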